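Acetoxymethyl member: `CC(=O)OC[C:6]1=[CH:8][C@H:9](C)[S:5](=O)(=O)[CH2:7]1>>CC(=O)OC[C:6](/[CH:8]=[CH:9]/C)=[CH2:7].O=[S:5]=O`. Trimethylsilyl member: `C[Si](C)(C)[C:6]1=[CH:8][C@@H:9](C)[S:5](=O)(=O)[CH2:7]1>>C[Si](C)(C)[C:6](/[CH:8]=[CH:9]/C)=[CH2:7].O=[S:5]=O`.

The two reactions shown share their class: either one, taken from left to right as drawn, is a cheletropic loss of sulfur dioxide from a 3-sulfolene to a diene.

The single change is the group on C6: an acetoxymethyl group in the acetoxymethyl member, a trimethylsilyl group in the trimethylsilyl member. Left-hand side, for both: one molecule, a five-membered ring of S5, C7, C6, C8 and C9, closed by the bond from C9 back to S5, with two oxygens on S5, a methyl group on C9 and the ring double bond at C8-C6. Right-hand side, for both: two molecules, an open-chain diene holding C7, C6, C8 and C9, and sulfur dioxide holding S5. C9-S5 is lost and C7-S5 is lost. C9-C8 rises to a double bond, C6-C7 rises to a double bond, and C8-C6 drops to a single bond, which leaves C7 as a methylene end of the diene. The changed group sits directly on C6 on each side, so on an atom whose bonds change, attached through its methylene carbon in the acetoxymethyl member and through silicon in the trimethylsilyl member. On the left, C6 is a ring atom two bonds from S5 by way of C7. On the right, C6 is an inner carbon of the diene, between C7 and C8.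

The same structures, optimised at B3LYP-D3(BJ)/def2-SVP, are used for both kinds of energy, and the harmonic frequencies come from that level; neither the level nor the medium changes: each number is a reaction energy at B3LYP-D3(BJ)/def2-SVP in the gas phase; reaction energies are ranked with their signs, the more negative being the lower, and not ranked at 1.0 kcal/mol or less apart; for both members the reaction energy is taken between the separate, relaxed molecules of the two sides, right-hand side less left-hand side; free energy is meant at 298.15 K, with each molecule as an ideal gas at 1 atm; both reactions split one molecule into two; the entropy gained with the new free motion enters only the free energy, with a minus sign.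

The acetoxymethyl member's reaction energy in electronic energy amounts to 8.8 kcal/mol, the trimethylsilyl member's to 11.1 kcal/mol; the two differ by 2.3 kcal/mol, with the acetoxymethyl member the lower.

Taken in free energy, the reaction energy is -7.4 kcal/mol in the acetoxymethyl member's case and -5.0 kcal/mol in the trimethylsilyl member's; the difference comes to 2.4 kcal/mol, and the lower value belongs to the acetoxymethyl member.

Run the trimethylsilyl member's reaction forwards and the acetoxymethyl member's backwards, on paper: the energy of that exchange is the trimethylsilyl member's reaction energy less the acetoxymethyl member's.

The shifts from electronic energy to free energy are -16.2 kcal/mol (the acetoxymethyl member) and -16.1 kcal/mol (the trimethylsilyl member); that takes the difference from +2.3 kcal/mol to +2.4 kcal/mol: a change of 0.1 kcal/mol.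

In this class, where 365 pairs of 285 reactions are counted, a pair's difference changes by a median of 0.4 kcal/mol, against 16.4 kcal/mol for a reaction energy alone, both as sizes; in eight pairs out of ten the change is 0.8 kcal/mol or less; 269 pairs can be ranked in electronic energy, and in free energy the ranking is unchanged in 248, reversed in none and lost, as too close, in 21; this pair was itself counted.

In the case of one more pair from this class, estimate the difference in free energy by the one in electronic energy; eight times out of ten the two lie within 0.8 kcal/mol; the lower member stays the lower in 248 of 269 pairs that can be ranked; the 0.4 kcal/mol of a difference compares with 16.4 kcal/mol for a reaction energy on its own: at least double; whether the harmonic treatment is right in itself, these counts do not say.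

In this pair the difference changes by 0.1 kcal/mol, within the rule's 0.8 kcal/mol; the ranking is the same both times: the acetoxymethyl member lies lower in electronic energy and in free energy.

How often such an estimate holds was counted on some computed cases of the class; for further cases it may hold less often.

With the geometries unchanged, a better level, ωB97M-V/def2-TZVP, gives electronic reaction energies of +17.7 kcal/mol for the acetoxymethyl member and +20.0 kcal/mol for the trimethylsilyl member. In free energy that makes +3.9 kcal/mol for the trimethylsilyl member, which is uphill, not downhill.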